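The groups at the reacting atoms can be read straight from the drawing, `CC(C)(C)C[C:8][O:1]C.C[SiH3:9]>>CC(C)(C)C[C@@H:8]([O:1]C)[SiH2:9]C`: C8 carries a methoxy group through O1 and a neopentyl group through a methylene carbon, while Si9 carries a methyl group, H9 and two other hydrogens. As drawn, from left to right, this step is an insertion of a singlet carbene into the Si-H bond of a hydrosilane. The left side holds two separate molecules, the carbene `C[O:1][C:8]CC(C)(C)C` and methylsilane `C[SiH3:9]`; the right side holds one molecule, `C[O:1][C@H:8](CC(C)(C)C)[SiH2:9]C`. In the carbene, C8 has two neighbours, O1 and the methylene carbon, and bears no hydrogen. The three methyl groups of the neopentyl group sit on the next carbon along the chain from that methylene carbon. O1 links C8 to a methyl group. On the product side, two bonds are new, C8-Si9 and C8-H9, and one is gone, Si9-H9: H9 passes from Si9 to C8, and C8 takes up the silicon atom in the same step. C8 now has four different neighbours, namely the former H9, O1, Si9 and the methylene carbon, and it is drawn as a stereocentre of one defined configuration. The left side of the drawing has no stereocentre. The geometries come from B3LYP-D3(BJ)/def2-SVP and stay the same at both levels; a reaction energy is the difference between the separate, relaxed molecules of the two sides; the energies are electronic, in the gas phase. This step's reaction energy is -71.8 kcal/mol at B3LYP-D3(BJ)/def2-SVP and -67.8 kcal/mol at B3LYP-D3(BJ)/def2-TZVP: a shift of +4.0 kcal/mol. Over 39 counted steps of this class, shifts run from +3.0 kcal/mol to +4.9 kcal/mol in eight cases of ten, with a median of +4.1 kcal/mol; among those counted, this step lies inside that span. On a further step of the class, add 4.1 kcal/mol to the value at B3LYP-D3(BJ)/def2-SVP, and the result estimates its reaction energy at B3LYP-D3(BJ)/def2-TZVP, with a margin of 1.1 kcal/mol, as far as that span reaches from the median; what the margin covers is the shift's spread among the counted steps, not the error of either level. For this step the rule yields -71.8 kcal/mol plus 4.1 kcal/mol, that is -67.7 kcal/mol, where B3LYP-D3(BJ)/def2-TZVP gives -67.8 kcal/mol; 0.1 kcal/mol apart, inside the margin.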